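I start with the drawing: `CC(=O)c1cc[c:3]([O:1][C:7](C)=[S:8])cc1>>CC(=O)c1cc[c:3]([S:8][C:7](C)=[O:1])cc1`. On the left, C3 is a carbon of a six-membered ring, and an acetyl group sits on the ring carbon para to it. C3 carries O1. O1 is joined to C7. C7 carries a methyl group and a double bond to S8. On the right, the ring and the acetyl group are unchanged. C3 now carries S8. S8 is joined to C7. C7 still carries its methyl group, and its double bond now goes to O1.

As drawn, from left to right, this step is a 1,3 shift of an aryl group from oxygen to sulfur in O-aryl thiono compounds.

I write down the changes one at a time. C3-S8 forms. C3-O1 breaks. O1-C7 rises to a double bond. C7-S8 drops to a single bond. The methyl group stays on C7 and the acetyl group stays on its ring carbon, so I set both aside. In the left structure, S8 reaches C3 only through C7 and O1. So the new bond joins the two ends of a chain of four atoms: S8, C7, O1, C3. That settles what the drawing can tell me. Two things stay open: how high the climb is, and where the transition state lies on the way. I also want the energy balance between the two ends.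

Now I need energies, and I pin down what they mean: unless something else is named, an energy here is an electronic energy at B3LYP-D3(BJ)/def2-SVP in the gas phase and a barrier is counted from the minimum at the reactant end of the path. For the bonds, the bond orders are of Wiberg's kind, in the IAO basis. The path has a single stage.

I go to C3 and watch its distances to S8 and to O1. 3% into the stretch of the path in which the bonds change, the electronic energy at B3LYP-D3(BJ)/def2-SVP in the gas phase stands at 15.5 kcal/mol above the minimum at the reactant end of the path; C3-S8 is 2.57 Å long (bond order 0.07), C3-O1 is 1.45 Å long (0.91).

How high is the barrier for this step? The calculation gives a barrier of 39.9 kcal/mol in electronic energy above the minimum at the reactant end of the path at B3LYP-D3(BJ)/def2-SVP in the gas phase. Beside it I set a barrier of 41.7 kcal/mol in electronic energy above the minimum at the reactant end of the path at ωB97M-V/def2-TZVP//B3LYP-D3(BJ)/def2-SVP in the gas phase.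

Where does the transition state lie, with C3-S8 and C3-O1 in view? 49% into the stretch of the path in which the bonds change, the electronic energy at B3LYP-D3(BJ)/def2-SVP in the gas phase stands at 39.9 kcal/mol above the minimum at the reactant end of the path; C3-S8 is 2.26 Å long (bond order 0.56), C3-O1 is 1.84 Å long (0.45).

From the point at 49% of that stretch the energy has 50.7 kcal/mol yet to fall to the minimum at the product end of the path. I close on a reaction energy of -10.8 kcal/mol in electronic energy between the minima at the two ends of the path at B3LYP-D3(BJ)/def2-SVP in the gas phase.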